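A: Start from the left side of `COC[B@@H-:5](C)[N+:1](C)=[CH2:2]>>COC[B:5](C)[N:1](C)[CH3:2]`. B5 carries H5, a methyl group and a methoxymethyl group, and it is bonded to N1. N1 carries a methyl group of its own and a double bond to the methylene carbon C2.

B: And the charges as drawn?

A: B5 is formally negative and N1 formally positive. On the right both formal charges are gone, the former H5 sits on C2, and C2 has become a methyl group on N1.

B: What do you call this step, then?

A: As drawn, from left to right, this step is a hydride shift from boron to carbon in the Lewis adduct of a borane and an imine. The step starts from the Lewis adduct of the borane and the imine, and the B-N bond stays; the saddle point and the path are computed here for that adduct alone, in the gas phase.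

B: Which bonds must change?

A: H5-C2 forms, B5-H5 breaks, and C2-N1 drops to a single bond.

B: Then the open questions. How high is the saddle point above the adduct? And how many different numbers can be called its barrier, with one and the same structure underneath?

A: Begin with the bare electronic energy. Unless something else is named, an energy here is an electronic energy at ωB97M-V/def2-TZVP on geometries from B3LYP-D3(BJ)/def2-SVP in the gas phase and a barrier is counted from the reactant at its lowest located minimum. The step has a barrier of 30.4 kcal/mol above the reactant at its lowest located minimum, in electronic energy at ωB97M-V/def2-TZVP//B3LYP-D3(BJ)/def2-SVP in the gas phase.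

B: What comes next?

A: Zero-point energy comes next: the energy of vibration that a molecule retains even in its lowest vibrational state. With that term included, the step shows a barrier of 28.9 kcal/mol above the reactant at its lowest located minimum, in electronic energy with zero-point energy at ωB97M-V/def2-TZVP//B3LYP-D3(BJ)/def2-SVP in the gas phase.

B: And enthalpy?

A: The same saddle point carries a barrier of 28.8 kcal/mol above the reactant at its lowest located minimum, in enthalpy at ωB97M-V/def2-TZVP//B3LYP-D3(BJ)/def2-SVP in the gas phase.

B: Free energy, with the harmonic treatment first?

A: That treatment yields a barrier of 29.1 kcal/mol above the reactant at its lowest located minimum, in free energy (harmonic, 1 atm) at ωB97M-V/def2-TZVP//B3LYP-D3(BJ)/def2-SVP in the gas phase.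

B: And the low modes?

A: Given their own treatment, they yield a barrier of 29.0 kcal/mol above the reactant at its lowest located minimum, in free energy (low modes after Grimme, 1 atm) at ωB97M-V/def2-TZVP//B3LYP-D3(BJ)/def2-SVP in the gas phase.

B: The standard state is the last switch on this list. What happens when we change it?

A: The harmonic treatment then gives a barrier of 29.1 kcal/mol above the reactant at its lowest located minimum, in free energy (harmonic, 1 M) at ωB97M-V/def2-TZVP//B3LYP-D3(BJ)/def2-SVP in the gas phase. The treatment of the low modes gives a barrier of 29.0 kcal/mol above the reactant at its lowest located minimum, in free energy (low modes after Grimme, 1 M) at ωB97M-V/def2-TZVP//B3LYP-D3(BJ)/def2-SVP in the gas phase.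

B: Now keep the structures and change the method. What does each level give?

A: Level after level on the same structures (the saddle point and the minima on both sides, from B3LYP-D3(BJ)/def2-SVP), the barrier in electronic energy above the reactant at its lowest located minimum in the gas phase reads 31.1 kcal/mol at B3LYP-D3(BJ)/def2-SVP, 31.5 kcal/mol at B3LYP-D3(BJ)/6-31G(d), 30.7 kcal/mol at M06-2X/def2-TZVP, 29.1 kcal/mol at PBE0-D3(BJ)/def2-SVP and 30.4 kcal/mol at ωB97M-V/def2-TZVP.

B: Counted against the level of the geometry itself, what do the changes come to?

A: In electronic energy in the gas phase, the change from B3LYP-D3(BJ)/def2-SVP to B3LYP-D3(BJ)/6-31G(d)//B3LYP-D3(BJ)/def2-SVP moves the barrier, counted from the reactant at its lowest located minimum, by 0.4 kcal/mol: the two values count as about the same. In electronic energy in the gas phase, the change from B3LYP-D3(BJ)/def2-SVP to M06-2X/def2-TZVP//B3LYP-D3(BJ)/def2-SVP moves the barrier, counted from the reactant at its lowest located minimum, by 0.4 kcal/mol: the two values count as about the same. In electronic energy in the gas phase, the change from B3LYP-D3(BJ)/def2-SVP to PBE0-D3(BJ)/def2-SVP//B3LYP-D3(BJ)/def2-SVP lowers the barrier, counted from the reactant at its lowest located minimum, by 2.0 kcal/mol.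

B: And where does the step lead?

A: The path has a reaction energy of -32.2 kcal/mol between the minima at the two ends of the path, in electronic energy at B3LYP-D3(BJ)/def2-SVP in the gas phase. It also has a reaction energy of -31.8 kcal/mol between the minima at the two ends of the path, in electronic energy at ωB97M-V/def2-TZVP//B3LYP-D3(BJ)/def2-SVP in the gas phase.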